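What sits on the reacting atoms in `CS[C:8]([O:2][C@H:5](CC=O)[CH2:6]C)=[S:9]>>C/[CH:6]=[CH:5]\CC=O.CS[C:8](=[O:2])[SH:9]`? O2 is bonded to C5 on one side and to C8 on the other. C5 also carries a chain that ends in an aldehyde. Its neighbour C6 carries a methyl group and H6. C8 bears a sulfur-bound methyl group and is double-bonded to S9.

As drawn, from left to right, this step is a Chugaev elimination.

Which bonds have to change? H6-S9 forms, while H6-C6 and C5-O2 break. C6-C5 rises to a double bond, O2-C8 rises to a double bond, and C8-S9 drops to a single bond. The reacting atoms form a ring of six atoms at the transition state.

How hard should that be? The forecaster reasoned that these changes would share one transition state. It reasoned that the large, soft sulfur would accept the hydrogen readily. The two alkyl branches on C5 should support the charge developing there. The remote aldehyde should hardly touch the barrier. Turning the thiocarbonyl into a carbonyl should pay strongly. The split into two molecules should leave the step mildly downhill.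

Before any figure can be trusted, its terms must be fixed. Unless something else is named, an energy here is an electronic energy at ωB97M-V/def2-TZVP on geometries from B3LYP-D3(BJ)/def2-SVP in the gas phase and a barrier is counted from the reactant at its lowest located minimum.

How high is the saddle point on that scale? The calculation arrives at a barrier that comes to 43.2 kcal/mol above the reactant at its lowest located minimum, in electronic energy at ωB97M-V/def2-TZVP//B3LYP-D3(BJ)/def2-SVP in the gas phase. As to that height, the blind forecast of 34.0 kcal/mol for the barrier in electronic energy above the reactant at its lowest located minimum at ωB97M-V/def2-TZVP//B3LYP-D3(BJ)/def2-SVP in the gas phase came out 9.2 kcal/mol too low.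

But which barrier is meant? Next comes a barrier that comes to 38.6 kcal/mol above the reactant at its lowest located minimum, in electronic energy with zero-point energy at ωB97M-V/def2-TZVP//B3LYP-D3(BJ)/def2-SVP in the gas phase. Thermal terms then bring a barrier that comes to 38.9 kcal/mol above the reactant at its lowest located minimum, in enthalpy at ωB97M-V/def2-TZVP//B3LYP-D3(BJ)/def2-SVP in the gas phase.

The free energy of activation is the free-energy gap between the saddle point and the reactant, the quantity that governs the rate of the step. The harmonic treatment yields a barrier that comes to 37.6 kcal/mol above the reactant at its lowest located minimum, in free energy (harmonic, 1 atm) at ωB97M-V/def2-TZVP//B3LYP-D3(BJ)/def2-SVP in the gas phase.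

Does the handling of the low modes matter? That treatment yields a barrier that comes to 38.1 kcal/mol above the reactant at its lowest located minimum, in free energy (low modes after Grimme, 1 atm) at ωB97M-V/def2-TZVP//B3LYP-D3(BJ)/def2-SVP in the gas phase.

And the standard state? The harmonic figure becomes a barrier that comes to 37.6 kcal/mol above the reactant at its lowest located minimum, in free energy (harmonic, 1 M) at ωB97M-V/def2-TZVP//B3LYP-D3(BJ)/def2-SVP in the gas phase. The low-mode figure becomes a barrier that comes to 38.1 kcal/mol above the reactant at its lowest located minimum, in free energy (low modes after Grimme, 1 M) at ωB97M-V/def2-TZVP//B3LYP-D3(BJ)/def2-SVP in the gas phase.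

Where does the step lead?

The path has a 12.4 kcal/mol reaction energy between the minima at the two ends of the path, in electronic energy at ωB97M-V/def2-TZVP//B3LYP-D3(BJ)/def2-SVP in the gas phase.

Its ends also carry a 12.0 kcal/mol reaction energy between the minima at the two ends of the path, in electronic energy at B3LYP-D3(BJ)/def2-SVP in the gas phase.

The products show a 14.3 kcal/mol reaction energy between the separate, relaxed molecules of the two sides, in electronic energy at ωB97M-V/def2-TZVP//B3LYP-D3(BJ)/def2-SVP in the gas phase.

The blind forecast of -6.0 kcal/mol for the reaction energy in electronic energy between the separate, relaxed molecules of the two sides at ωB97M-V/def2-TZVP//B3LYP-D3(BJ)/def2-SVP in the gas phase came out 20.3 kcal/mol too low.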